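How far along its path does the saddle point of this step lie, and where does it stand among the steps of its class?

In `C[C:1]#[N+:8][N-:6][C:5](C1CCCC1)=[CH2:3]>>C[C:1]1=[N:8][N:6]=[C:5](C2CCCC2)[CH2:3]1`, a methyl group sits on C1, a cyclopentyl group sits on C5, and C3 is a methylene end with two hydrogens and no other substituent. N8 and N6 carry no group at all. The step drawn here, read from left to right, is a 1,5-electrocyclisation of an N-vinyl nitrile imine.

The reactant `[CH2:3]=[C:5]([N-:6][N+:8]#[C:1]C)C1CCCC1` is an open chain whose reacting atoms run C1, N8, N6, C5, C3. C1 is triply bonded to N8, N8 is singly bonded to N6, N6 is singly bonded to C5, and C5 is doubly bonded to C3. N8 bears a formal positive charge and N6 a formal negative charge, and these two atoms stand side by side in the middle of the chain. C1 stands at one end of the chain, with the methyl group as its one substituent. C3 stands at the other end, and its neighbour C5 bears the cyclopentyl group.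

The product `C[C:1]1=[N:8][N:6]=[C:5](C2CCCC2)[CH2:3]1` is a neutral five-membered ring of three carbons and two adjacent nitrogens. As drawn, the two ends of the chain are joined in it: C1-C3 forms, and this is the one new bond of the step. No bond breaks. C1-N8 drops to a double bond. N6-C5 rises to a double bond. C5-C3 drops to a single bond. N6-N8 is drawn single on both sides. No hydrogen moves: C3 keeps its two hydrogens and stands between C1 and C5 as the methylene of the ring. C1 keeps its methyl group and C5 keeps its cyclopentyl group, and the bonds inside the cyclopentyl group stay as drawn. Both formal charges of the reactant are gone in the product.

How far has C1-C3 come at the saddle point?

Energies are electronic, at B3LYP-D3(BJ)/def2-SVP in the gas phase, counted from the minimum at the reactant end of the path; how far a bond has come means the share made of its change in Wiberg bond order between the path's two ends. The step has a barrier of 17.9 kcal/mol and a reaction energy of -39.6 kcal/mol. The saddle point in numbers: C1-C3 2.40 Å (bond order 0.33). 27%: so far the forming bond has come at the saddle point; over 104 steps of the class, computed alike, the median is 26%, and the middle eight tenths run from 25% to 28%: this step lies at the upper edge of that span, within a point of its end. Halved at the median of their reaction energies, -39.9 kcal/mol, these steps show a median of 26% at the saddle points of the more downhill half and of 27% in the other half: within a point of each other: in this class the two halves do not part; this step is of the less downhill half. Three classes, computed alike and ordered by their median reaction energies, each with that median and, behind it, the median of how far the bonds have come at its saddle points: this step's own class, 104 steps: -39.9 kcal/mol, 26%; 450 steps of the kind a 1,3-dipolar cycloaddition of a sulfine (a thiocarbonyl oxide) to an alkene: -32.0 kcal/mol, 37%; 53 steps of the kind a 1,3-dipolar cycloaddition of a diazo compound to a nitrile: -10.0 kcal/mol, 33%. In this step's class the bonds have come within 2 points of the class's median in eight of ten or more of the steps: so much to allow for on a next step of the class. On the same geometries the more reliable ωB97M-V/def2-TZVP gives this step a reaction energy of -50.6 kcal/mol. At ωB97M-V/def2-TZVP the median reaction energy for this step's class would be about -51 kcal/mol in place of -39.9 kcal/mol. At ωB97M-V/def2-TZVP the median reaction energy for the 1,3-dipolar cycloaddition of a sulfine to an alkene would be about -28 kcal/mol in place of -32.0 kcal/mol.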